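On the board stands `COC[N:9]=[N+:7]=[N-:1].CC(=O)[C:2](C)=[CH2:5]>>COC[N:9]1[N:7]=[N:1][C@:2](C)(C(C)=O)[CH2:5]1`. N9 carries a methoxymethyl group, and N7 stands between N9 and the terminal N1. On the other partner, C2 carries a methyl group and an acetyl group, while C5 is a bare methylene end joined to C2 by the double bond. As drawn, from left to right, this step is a 1,3-dipolar cycloaddition of an azide to an alkene. Two bonds form, N9-C5 and N1-C2, and the drawn product has a ring of five atoms: N9, N7, N1, C2 and C5. C5-C2 drops to a single bond, and so does N9-N7. The transition state we are looking at is s-cis: the oxygen of the carbonyl group on C2 lies on the same side of its bond to C2 as the double bond C5-C2.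

How high is the barrier, and how far down does the step go, judging from the structures alone? One would expect the acetyl group to activate the alkene. That should put the barrier below that of an unactivated alkene. The forecaster reasoned that the methyl group on C2 would add resistance and raise the distortion needed. The methoxymethyl group on N9 would neither help nor hinder strongly. The forecaster reasoned that the weak central pi bond of the azide and the pi bond of the alkene would be traded for two sigma bonds. It expected that trade to carry the step downhill. It expected the quaternary carbon C2 and the lost conjugation between alkene and carbonyl to trim the gain.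

Time for numbers, and first the footing: here the level is ωB97M-V/def2-TZVP//B3LYP-D3(BJ)/def2-SVP in the gas phase, energies are told in electronic energy and a barrier is measured from the separated molecules, save where something else is named. The saddle point stands at a barrier of 16.0 kcal/mol at ωB97M-V/def2-TZVP//B3LYP-D3(BJ)/def2-SVP in the gas phase, in electronic energy, above the separated molecules. The blind forecast of 22.0 kcal/mol for the barrier in electronic energy above the separated molecules at ωB97M-V/def2-TZVP//B3LYP-D3(BJ)/def2-SVP in the gas phase was 6.0 kcal/mol too high.

Now we hold the geometries still and change only the method. With the saddle point and the minima on both sides kept as optimised at B3LYP-D3(BJ)/def2-SVP, the barrier in electronic energy above the separated molecules in the gas phase comes to 8.7 kcal/mol at B3LYP-D3(BJ)/def2-SVP, 8.4 kcal/mol at PBE0-D3(BJ)/def2-SVP, 13.4 kcal/mol at PBE0-D3(BJ)/def2-TZVP, 14.8 kcal/mol at ωB97X-D/6-311+G(d,p) and 16.0 kcal/mol at ωB97M-V/def2-TZVP. We take the shifts one at a time. Going from B3LYP-D3(BJ)/def2-SVP to PBE0-D3(BJ)/def2-SVP//B3LYP-D3(BJ)/def2-SVP, in electronic energy in the gas phase, moves the barrier, counted from the separated molecules, by 0.3 kcal/mol: the two values count as about the same. Next, going from B3LYP-D3(BJ)/def2-SVP to PBE0-D3(BJ)/def2-TZVP//B3LYP-D3(BJ)/def2-SVP, in electronic energy in the gas phase, raises the barrier, counted from the separated molecules, by 4.7 kcal/mol. Then, going from B3LYP-D3(BJ)/def2-SVP to ωB97X-D/6-311+G(d,p)//B3LYP-D3(BJ)/def2-SVP, in electronic energy in the gas phase, raises the barrier, counted from the separated molecules, by 6.1 kcal/mol.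

Last on the board come the continuum models. At B3LYP-D3(BJ)/def2-SVP, in electronic energy, a conductor-like polarizable continuum model of acetonitrile in place of the gas phase raises the barrier, counted from the separated molecules, by 2.0 kcal/mol. Next, at B3LYP-D3(BJ)/def2-SVP, in electronic energy, the SMD (solvation model based on density) continuum model of acetonitrile in place of the gas phase moves the barrier, counted from the separated molecules, by 0.8 kcal/mol: the two values count as about the same. Then, at B3LYP-D3(BJ)/def2-SVP, in electronic energy, a conductor-like polarizable continuum model of toluene in place of the gas phase raises the barrier, counted from the separated molecules, by 1.1 kcal/mol. And at B3LYP-D3(BJ)/def2-SVP, in electronic energy, the SMD (solvation model based on density) continuum model of toluene in place of the gas phase moves the barrier, counted from the separated molecules, by 0.1 kcal/mol: the two values count as about the same.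

Where does the step lead? The path ends with a reaction energy of -20.8 kcal/mol at B3LYP-D3(BJ)/def2-SVP in the gas phase, in electronic energy, between the minima at the two ends of the path. The same ends carry a reaction energy of -25.3 kcal/mol at ωB97M-V/def2-TZVP//B3LYP-D3(BJ)/def2-SVP in the gas phase, in electronic energy, between the minima at the two ends of the path. The two sides also show a reaction energy of -31.0 kcal/mol at ωB97M-V/def2-TZVP//B3LYP-D3(BJ)/def2-SVP in the gas phase, in electronic energy, between the separate, relaxed molecules of the two sides. The blind forecast of -30.0 kcal/mol for the reaction energy in electronic energy between the separate, relaxed molecules of the two sides at ωB97M-V/def2-TZVP//B3LYP-D3(BJ)/def2-SVP in the gas phase was 1.0 kcal/mol too high, which counts as a hit.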